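Look at the two molecules as they are drawn before anything else. The amine `CC[CH:6](C)[NH2:5]` has a carbon, C6, that carries a methyl group, an ethyl group, the amino nitrogen N5 and one hydrogen, H6. N5 holds two hydrogens, and H5 is one of them. The partner `[NH:4]=[O:7]` is small: N4 bears one hydrogen and is joined by a double bond to O7. With labels the whole step is `CC[CH:6](C)[NH2:5].[O:7]=[NH:4]>>[H]/[N:5]=[C:6](\C)CC.[NH2:4][OH:7]`.

What has to happen? Two hydrogens change hands. C6-H6 breaks and O7-H6 forms. N5-H5 breaks and N4-H5 forms. C6-N5 rises to a double bond, and N4-O7 drops to a single bond. You end with the imine `[H]/[N:5]=[C:6](\C)CC` and with `[NH2:4][OH:7]`. Count the atoms involved, C6, H6, O7, N4, H5 and N5: at the transition state they form a ring of six atoms.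

What would one expect from the structures alone? The forecaster pictured both hydrogens crossing through a single saddle point, and it expected no resting place on the way. The forecaster reasoned that H5 is acidic and that N4 offers a lone pair, so the hydrogen on nitrogen should move like a proton. It therefore expected N5-H5 to change before N4-H5. The forecaster thought that cleaving the bond from C6 to H6 would cost the larger part of the energy, so the saddle point should fall around the middle of the path. The alkyl groups on C6 were thought to ease the developing positive character there, and the forecaster expected a barrier of middling height.

Now walk the path from the reactant end. Two conventions come before the numbers. On energies: unless something else is named, an energy here is an electronic energy at B3LYP-D3(BJ)/def2-SVP in the gas phase, and a barrier is counted from the complex of the two partners. On the bonds: the bond orders are of Wiberg's kind, in the IAO basis and the charges are IAO charges.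

Where do the four bonds to hydrogen stand on the way up? Keep an eye on the two hydrogens and their old and new neighbours: 24% into the stretch of the path in which the bonds change, the electronic energy at B3LYP-D3(BJ)/def2-SVP in the gas phase stands at 8.2 kcal/mol above the complex of the two partners; N4-H5 is 1.88 Å long (bond order 0.07), O7-H6 is 1.57 Å long (0.14), N5-H5 is 1.03 Å long (0.85), C6-H6 is 1.13 Å long (0.77).

Where is the top? In the calculation, the transition state lies at 57% of the stretch of the path in which the bonds change. As for its character, the blind forecast that the transition state would be central holds: judged by how far the bond changes have come, the transition state is central. How high is it? The path's own summit gives a barrier in electronic energy above the complex of the two partners at B3LYP-D3(BJ)/def2-SVP in the gas phase that comes to 20.4 kcal/mol. A single-point energy on the same geometry yields a barrier in electronic energy above the complex of the two partners at ωB97M-V/def2-TZVP//B3LYP-D3(BJ)/def2-SVP in the gas phase that comes to 29.2 kcal/mol. Regarding the height, the blind forecast of 27.0 kcal/mol for the barrier in electronic energy above the complex of the two partners at B3LYP-D3(BJ)/def2-SVP in the gas phase was 6.6 kcal/mol too high.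

Which hydrogen has travelled further at the summit? Across the ring, at the transition state, N5-H5 is less advanced than C6-H6, and O7-H6 is further along than N4-H5 at the transition state.

Next, step past the summit and look at the same four bonds again, this time asking which partner holds each hydrogen: 76% into the stretch of the path in which the bonds change, the electronic energy at B3LYP-D3(BJ)/def2-SVP in the gas phase stands at 5.4 kcal/mol above the complex of the two partners; N4-H5 is 1.05 Å long (bond order 0.75), O7-H6 is 0.99 Å long (0.76), N5-H5 is 1.53 Å long (0.18), C6-H6 is 1.64 Å long (0.11).

Is there any pause between the two transfers? The blind forecast that the path would run in one stage holds: the path runs in one stage.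

That leaves the sequence on the nitrogen side of the ring. For the old bond, N5-H5 reaches half of its change at 64% of the stretch of the path in which the bonds change, and for the new one, N4-H5 reaches half of its change at 64% of that stretch. The blind forecast that N5-H5 would change before N4-H5 along the path stays open: the calculation does not settle it.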